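In `[CH2:6]=[N+:2]([O-:3])C1CC1` the nitrogen N2 carries a cyclopropyl ring, the oxide oxygen O3 and a double bond to the unsubstituted methylene carbon C6. In `[CH2:4]=[CH:1]CC#N` the double bond joins the methylene end C4 to C1, and C1 bears a cyanomethyl group, so one saturated carbon separates the cyano group from the alkene. On the way to `N#CC[C@@H:1]1[CH2:4][CH2:6][N:2](C2CC2)[O:3]1` the bond C6-C4 forms and the bond O3-C1 forms. C6-N2 drops to a single bond, and C4-C1 drops to a single bond. The reacting atoms form a ring of five atoms at the endo transition state.

The forecaster reasoned that the cyano group, being set apart from the double bond, would leave the alkene essentially unactivated. It reasoned that an alkene of this kind should meet a barrier toward the upper end of the range for additions to simple olefins. For the reaction energy the forecaster argued that trading pi bonds for two new sigma bonds should release much energy, and that the weak nitrogen-oxygen bond of the product should temper the release.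

For what comes next, energies are given in electronic energy at ωB97M-V/def2-TZVP//B3LYP-D3(BJ)/def2-SVP in the gas phase, unless something else is named, and a barrier is counted from the separated molecules. The saddle point stands at a barrier of 13.9 kcal/mol in electronic energy above the separated molecules at ωB97M-V/def2-TZVP//B3LYP-D3(BJ)/def2-SVP in the gas phase. Regarding this height, the blind forecast of 17.0 kcal/mol for the barrier in electronic energy above the separated molecules at ωB97M-V/def2-TZVP//B3LYP-D3(BJ)/def2-SVP in the gas phase lies 3.1 kcal/mol over the calculated value. The product side is reached with a -37.2 kcal/mol reaction energy in electronic energy between the separate, relaxed molecules of the two sides at ωB97M-V/def2-TZVP//B3LYP-D3(BJ)/def2-SVP in the gas phase. The blind forecast of -34.0 kcal/mol for the reaction energy in electronic energy between the separate, relaxed molecules of the two sides at ωB97M-V/def2-TZVP//B3LYP-D3(BJ)/def2-SVP in the gas phase lies 3.2 kcal/mol over the calculated value.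

The same saddle point can be quoted in other kinds of energy. With vibrations in their ground states counted in, the calculation has a barrier of 15.5 kcal/mol in electronic energy with zero-point energy above the separated molecules at ωB97M-V/def2-TZVP//B3LYP-D3(BJ)/def2-SVP in the gas phase. The thermal terms lead to a barrier of 14.8 kcal/mol in enthalpy above the separated molecules at ωB97M-V/def2-TZVP//B3LYP-D3(BJ)/def2-SVP in the gas phase. Next comes a barrier of 28.3 kcal/mol in free energy (harmonic, 1 atm) above the separated molecules at ωB97M-V/def2-TZVP//B3LYP-D3(BJ)/def2-SVP in the gas phase. In the treatment of low modes after Grimme, the entropy of each vibration lies between that of a harmonic oscillator and that of a free rotor, nearer the rotor the softer the vibration, while zero-point energy and enthalpy stay harmonic. With it the computed value is a barrier of 28.9 kcal/mol in free energy (low modes after Grimme, 1 atm) above the separated molecules at ωB97M-V/def2-TZVP//B3LYP-D3(BJ)/def2-SVP in the gas phase. Changing the standard state as well yields a barrier of 27.0 kcal/mol in free energy (low modes after Grimme, 1 M) above the separated molecules at ωB97M-V/def2-TZVP//B3LYP-D3(BJ)/def2-SVP in the gas phase.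

The geometries can be kept and the level changed: the barrier in electronic energy above the separated molecules in the gas phase, always with the saddle point and the minima on both sides as optimised at B3LYP-D3(BJ)/def2-SVP, comes to 8.6 kcal/mol at B3LYP-D3(BJ)/def2-SVP, 16.5 kcal/mol at B3LYP/6-31G(d), 10.3 kcal/mol at M06-2X/6-31G(d), 11.1 kcal/mol at PBE0-D3(BJ)/def2-TZVP and 13.9 kcal/mol at ωB97M-V/def2-TZVP. Against the level of the geometry itself, set against B3LYP-D3(BJ)/def2-SVP, B3LYP/6-31G(d)//B3LYP-D3(BJ)/def2-SVP raises the barrier, counted from the separated molecules, by 8.0 kcal/mol, both in electronic energy in the gas phase. Likewise, set against B3LYP-D3(BJ)/def2-SVP, M06-2X/6-31G(d)//B3LYP-D3(BJ)/def2-SVP raises the barrier, counted from the separated molecules, by 1.7 kcal/mol, both in electronic energy in the gas phase. Further, set against B3LYP-D3(BJ)/def2-SVP, PBE0-D3(BJ)/def2-TZVP//B3LYP-D3(BJ)/def2-SVP raises the barrier, counted from the separated molecules, by 2.5 kcal/mol, both in electronic energy in the gas phase.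

The medium is the remaining setting. For toluene, going from the gas phase to a conductor-like polarizable continuum model of toluene at B3LYP-D3(BJ)/def2-SVP, in electronic energy, raises the barrier, counted from the separated molecules, by 2.0 kcal/mol, and going from the gas phase to the SMD (solvation model based on density) continuum model of toluene at B3LYP-D3(BJ)/def2-SVP, in electronic energy, raises the barrier, counted from the separated molecules, by 1.8 kcal/mol. For acetonitrile, going from the gas phase to a conductor-like polarizable continuum model of acetonitrile at B3LYP-D3(BJ)/def2-SVP, in electronic energy, raises the barrier, counted from the separated molecules, by 3.9 kcal/mol, and going from the gas phase to the SMD (solvation model based on density) continuum model of acetonitrile at B3LYP-D3(BJ)/def2-SVP, in electronic energy, raises the barrier, counted from the separated molecules, by 3.0 kcal/mol.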